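In this reaction, `COC(=O)c1ccc([C@:7]2(C(F)(F)F)[CH2:6][C:1](=O)[O:9]2)cc1>>COC(=O)c1ccc([C:7](C(F)(F)F)=[O:9])cc1.O=[C:1]=[CH2:6]`, begin on the left at C7, which carries a trifluoromethyl group and a benzene ring, and that benzene ring has a methyl ester group para to C7. As drawn, from left to right, this step is a [2+2] cycloreversion of a beta-lactone to a ketene and a carbonyl compound.

What else does C7 hold? It holds two ring bonds, one to the methylene carbon C6 and one to the oxygen O9, and it is drawn as a stereocentre. And what sits next to it? C6 bears two hydrogens and links C7 to C1. C1 is the carbonyl carbon of the lactone: it has a double bond to an oxygen outside the ring and a single bond to O9. Count the ring and you reach four members: C7, C6, C1 and O9.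

Which bonds are lost? You can name two: C6-C7 breaks and O9-C1 breaks. They are the two ring bonds that share no atom. What about the other two ring bonds? Each of them stays, and each changes its order: C6-C1 rises to a double bond, and C7-O9 rises to a double bond.

What do you have on the right, then? One molecule has become two. In the ketone, C7 bears O9 as its carbonyl oxygen, beside the trifluoromethyl group and the benzene ring, and the stereocentre is gone. In the ketene, C1 has two double bonds, one to its oxygen and one to C6, and C6 bears its two hydrogens. The ester group changes no bond in this step.

B3LYP-D3(BJ)/def2-SVP, gas phase, for energies, geometries and harmonic frequencies alike; in this class one molecule passes through the saddle point, and both barriers count from the reactant at its lowest located minimum. Vibrations keep half a quantum each even at absolute zero: the zero-point energy; its change on the way to the saddle point goes into the barrier. A correction of -2.8 kcal/mol leads from 53.1 kcal/mol in electronic energy to 50.3 kcal/mol with zero-point energy. In the 166 reactions counted for this class the median correction is -3.0 kcal/mol, four in five from -3.5 kcal/mol to -2.6 kcal/mol. A margin of 0.5 kcal/mol around the electronic barrier less 3.0 kcal/mol took in at least four in five of these reactions: keep it for a further reaction. What the median correction gives here, 50.1 kcal/mol, misses the computed 50.3 kcal/mol by 0.2 kcal/mol: inside the margin.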